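`[BH3-:1][NH3+:2].C/[CH:9]=[N:7]/C`

I start with what is drawn. Ammonia borane, `[BH3-:1][NH3+:2]`, carries H1 on boron and H2 on nitrogen. Its partner is an imine with a double bond C9-N7, and N7 bears a methyl group. In one member the imine is `C/[CH:9]=[N:7]/C`, with a methyl group on C9. In the other it is `C/[N:7]=[CH:9]/c1ccncc1`, with a 4-pyridyl ring on C9. Nothing else differs between the two.

Now I commit to the bond list. H1 travels from boron to carbon. H2 travels from one nitrogen to the other. H1-C9 and H2-N7 form. B1-H1 and H2-N2 break. C9-N7 drops to a single bond. The organic products are `C[CH2:9][NH:7]C` and `C[NH:7][CH2:9]c1ccncc1`, each formed beside `BN`. The varied group sits directly on C9, an atom that gains a bond.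

What should that group do? The forecaster reasoned that delivery of H1 would build negative character on C9. It reasoned that the 4-pyridyl ring would spread this charge onto its ring nitrogen. It thought the ring would also make C9 more electrophilic in the imine itself. The forecaster argued that the methyl group would be weakly donating and would offer no delocalization. It judged that conjugation lost from the aryl imine would be a minor effect beside this. The forecaster concluded that the 4-pyridyl member would have the lower barrier, and it guessed a definite size for the gap.

Barriers are counted from the separated molecules; unless something else is named they are given in electronic energy, in the gas phase, at ωB97M-V/def2-TZVP//B3LYP-D3(BJ)/def2-SVP. The blind forecast that the 4-pyridyl member would have the lower barrier does not hold: the barrier in electronic energy above the separated molecules at ωB97M-V/def2-TZVP//B3LYP-D3(BJ)/def2-SVP in the gas phase for the methyl member, 12.7 kcal/mol, is lower than that for the 4-pyridyl member, 13.9 kcal/mol. I write the difference down: the barrier in electronic energy above the separated molecules at ωB97M-V/def2-TZVP//B3LYP-D3(BJ)/def2-SVP in the gas phase of the 4-pyridyl member lies 1.2 kcal/mol above that of the methyl member. On its size, the blind forecast of 3.0 kcal/mol for the gap by which the 4-pyridyl member would lie below the other, both barriers taken in electronic energy above the separated molecules at ωB97M-V/def2-TZVP//B3LYP-D3(BJ)/def2-SVP in the gas phase, came out 4.2 kcal/mol too large.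

Now I turn to the transition states. The bond orders are of Wiberg's kind, in the IAO basis, at B3LYP-D3(BJ)/def2-SVP. I begin at C9, where the group was changed. The pair to ask about is H1-C9 and B1-H1. B1-H1 and H1-C9 are about equally far along at the transition state of the methyl member. Then I move to the nitrogen side, to H2-N2 and H2-N7. H2-N2 and H2-N7 are about equally far along at the transition state of the methyl member. At the transition state of the 4-pyridyl member, H2-N2 and H2-N7 are about equally far along.

Next I line the two members up, bond by bond: the two members are about the same in the mean share of their change in bond order that the four forming and breaking bonds have made, the share of its change in bond order that H2-N7 has made, the share of its change in bond order that H1-C9 has made, the share of its change in bond order that H2-N2 has made, the share of its change in bond order that B1-H1 has made and the synchronicity, all at the transition state. Where on the path does each saddle point sit? The transition state is early in both members. And where does the step end? The reaction energy in electronic energy between the separate, relaxed molecules of the two sides at ωB97M-V/def2-TZVP//B3LYP-D3(BJ)/def2-SVP in the gas phase for the methyl member, -26.8 kcal/mol, and that for the 4-pyridyl member, -26.5 kcal/mol, are about the same. A second pair of barriers remains. The barrier in electronic energy above the separated molecules at B3LYP-D3(BJ)/def2-SVP in the gas phase for the 4-pyridyl member, 6.8 kcal/mol, is higher than that for the methyl member, 5.2 kcal/mol.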